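`C=C/[CH:1]=[N+:5](\C)[CH2-:7].CC[C:8]#[C:6]C`

Let us draw the ring of five atoms in which the bonds change: C1, N5, C7, C8 and C6. We put up the vinyl member as the reaction on the board, `C=C/[CH:1]=[N+:5](\C)[CH2-:7].CC[C:8]#[C:6]C>>C=C[C@@H:1]1[N:5](C)[CH2:7][C:8](CC)=[C:6]1C`. C1, N5 and C7 belong to `C=C/[CH:1]=[N+:5](/[CH2-:7])C`, where C7 is the methylene end with the formal negative charge and N5 the nitrogen with the formal positive charge. C8 and C6 are the two carbons of the triple bond in `C[C:6]#[C:8]CC`, with an ethyl group on C8 and a methyl group on C6. Two bonds form, C1-C6 and C7-C8, and the five-membered ring closes. C1-N5 drops to a single bond, and C6-C8, drawn triple on the left, is drawn double on the right.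

Now the one change we make. The group on C1 is vinyl here, and in the other member, `[CH2-:7]/[N+:5](C)=[CH:1]/CC`, it is ethyl; the partner stays `C[C:6]#[C:8]CC`. C1 is one of the atoms that take a new bond, and the group sits directly on it. What does this swap do to the barrier? Which new bond responds, C1-C6, at the carbon carrying the group, or C7-C8, at the other end of the ring? What happens to the charge on C7? Where does each member end?

Let us settle terms for the energies: unless something else is named, barriers are counted from the separated molecules and given in electronic energy, in the gas phase, at ωB97M-V/def2-TZVP//B3LYP-D3(BJ)/def2-SVP. In the calculation, from the ethyl member to the vinyl member the barrier in electronic energy above the separated molecules at ωB97M-V/def2-TZVP//B3LYP-D3(BJ)/def2-SVP in the gas phase goes up by 2.2 kcal/mol, from 0.8 kcal/mol to 3.0 kcal/mol.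

Now each transition state in turn. By bond order is meant the Wiberg bond order in the IAO basis, by charge the IAO charge, at B3LYP-D3(BJ)/def2-SVP. We begin at the carbon carrying the group, with C1-C6 and the two carbons of the triple bond: the two members are about the same in the C1-C6 distance, the charge on C6 and the charge on C8, all at the transition state. Then we move to C7-C8. C7-C8 at the transition state of the ethyl member, 2.51 Å, is longer than that bond at the transition state of the vinyl member, 2.33 Å. Inside the vinyl member, C1-C6 at the transition state of the vinyl member, 2.59 Å, is longer than C7-C8, 2.33 Å. Inside the ethyl member, C7-C8 at the transition state of the ethyl member, 2.51 Å, is shorter than C1-C6, 2.58 Å. There, C7-C8 and C1-C6 are about equally far along at the transition state of the ethyl member. Where on the path do the two saddle points sit? The transition state is early in both members.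

What charge sits on C7, the methylene end? The charge on C7 at the transition state of the ethyl member, -0.32 e, is more negative than that at the transition state of the vinyl member, -0.26 e.

And where does the step end? The reaction energy in electronic energy between the separate, relaxed molecules of the two sides at ωB97M-V/def2-TZVP//B3LYP-D3(BJ)/def2-SVP in the gas phase for the ethyl member, -90.7 kcal/mol, is lower than that for the vinyl member, -81.5 kcal/mol. Read with the method of the geometries, the barrier in electronic energy above the separated molecules at B3LYP-D3(BJ)/def2-SVP in the gas phase for the vinyl member, 0.6 kcal/mol, is higher than that for the ethyl member, -1.4 kcal/mol.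

Does the C7-C8 distance at the transition state go along with the barrier in this pair? In this pair the lower barrier in electronic energy above the separated molecules at ωB97M-V/def2-TZVP//B3LYP-D3(BJ)/def2-SVP in the gas phase goes with the longer C7-C8 distance at the transition state.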